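On the board we have a secondary amide: an isopropyl group on the carbonyl carbon, and a nitrogen that carries one hydrogen and a methyl group. In the product the nitrogen is drawn with two hydrogens and a positive charge, and the former methyl carbon is a methylene with a negative charge.

`CC(C)[C:5](=O)[NH:7][CH3:8]>>CC(C)[C:5](=O)[NH2+:7][CH2-:8]`

A hydrogen passes from carbon to the neighbouring nitrogen: C8-H8 breaks and N7-H8 forms.

Atom by atom, the IAO charge, at B3LYP-D3(BJ)/def2-SVP, in e at the reactant end of the path, then at the transition state, then at the product end: C8 -0.28, -0.51, -0.60; H8 0.13, 0.32, 0.30; N7 -0.32, -0.39, -0.20; C5 0.42, 0.44, 0.40.

C8 is the methyl carbon bound to the amide nitrogen, the atom that is drawn as the carbanion in the product, and on the way to the transition state C8 has become more negative by 0.23 e: the largest such shift among the named atoms. H8 is the hydrogen of that methyl group that ends up on nitrogen; we see that among the named atoms H8 has become more positive by 0.19 e on the way to the transition state, more than any other. Signs left aside, there is more charge on the named atoms at the transition state than at the reactant end of the path or at the product end.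

Once more in the order reactant end of the path, transition state, product end, the bonds that change have these Wiberg orders (IAO basis, at B3LYP-D3(BJ)/def2-SVP): N7-H8 0.01, 0.66, 0.87; C8-H8 0.96, 0.22, 0.01; N7-C5 1.22, 1.06, 0.88.

Over the bonds that form or break (N7-H8 and C8-H8), and not over those that only change their order, the synchronicity at the transition state comes to 0.98; at 1 all of them would have gone through the same share of their change in bond order. At the saddle point H8 is held between the methyl carbon and the amide nitrogen, and in the mode that belongs to the single imaginary frequency of 853i cm-1 at the transition state, C8-H8 has the largest share of the stretching of the two forming and breaking bonds: 91%.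

For this passage of a hydrogen between two directly bonded atoms, from the methyl carbon to the amide nitrogen, the calculation gives a barrier of 96.5 kcal/mol in electronic energy above the minimum at the reactant end of the path at ωB97M-V/def2-TZVP//B3LYP-D3(BJ)/def2-SVP in the gas phase.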